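What can be read off the drawing before any number is asked for? The reactant `COC/[C:9](=[CH:1]/[CH:3]=[CH2:5])[CH:4]=[CH2:7]` is a chain of three conjugated double bonds. C9 sits in the middle of it and bears a methoxymethyl group, a saturated carbon joined to an ether oxygen. C9 is joined to C1 on one side and to C4 on the other. C1 leads on through C3 to the methylene end C5, and C4 leads to the methylene end C7. The two ends carry nothing but hydrogen. In the product `COC[C:9]1=[CH:4][CH2:7][CH2:5][CH:3]=[CH:1]1` the new bond C5-C7 forms, so a six-membered ring closes. In the drawn structures C3-C1 rises to a double bond and C9-C4 rises to a double bond. C5-C3 drops to a single bond, C1-C9 drops to a single bond, and C4-C7 drops to a single bond.

What would one expect from this alone? The forecaster reasoned that the six pi electrons would shift around the ring through a single saddle point. It reasoned that the path should therefore run without an intermediate. The forecaster judged that the methoxymethyl group, being saturated and placed on an inner carbon, should change the barrier only slightly. With no electronic push or pull at the two ends, it expected a barrier close to that of the unsubstituted triene. The forecaster pictured a saddle point with a long contact between the ends and a partly inverted alternation of the bonds. Since one sigma bond would replace one pi bond, it thought the transition state should lie midway.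

Two conventions have to be fixed before the path can be followed. For the energies, what follows is electronic energy at B3LYP-D3(BJ)/def2-SVP in the gas phase wherever nothing else is named, with each barrier counted from the minimum at the reactant end of the path. For the bonds, by bond order is meant the Wiberg bond order in the IAO basis, by charge the IAO charge.

Where do the two methylene ends stand near the reactant end, and what is the energy there? In the calculation, 4% into the stretch of the path in which the bonds change, the electronic energy at B3LYP-D3(BJ)/def2-SVP in the gas phase stands at 6.6 kcal/mol above the minimum at the reactant end of the path; C5-C7 is 2.83 Å long (bond order 0.06).

How high is the top? The path passes over an 18.6 kcal/mol barrier in electronic energy above the minimum at the reactant end of the path at B3LYP-D3(BJ)/def2-SVP in the gas phase. On the same geometries the second level gives a 22.7 kcal/mol barrier in electronic energy above the minimum at the reactant end of the path at ωB97M-V/def2-TZVP//B3LYP-D3(BJ)/def2-SVP in the gas phase. Concerning the height, the blind forecast of 29.0 kcal/mol for the barrier in electronic energy above the minimum at the reactant end of the path at B3LYP-D3(BJ)/def2-SVP in the gas phase was 10.4 kcal/mol too high.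

Where along the changes does that top lie? The computed path answers that the transition state comes at 50% of the stretch of the path in which the bonds change. The bond to watch is the one between the ends, and C5-C7 reaches half of its change at 55% of that stretch. The blind forecast that the transition state would be central holds: judged by how far the bond changes have come, the transition state is central.

What does the contact between C5 and C7 look like beyond the saddle point? On the product side, 74% into the stretch of the path in which the bonds change, the electronic energy at B3LYP-D3(BJ)/def2-SVP in the gas phase stands at 9.1 kcal/mol above the minimum at the reactant end of the path; C5-C7 is 2.00 Å long (bond order 0.79).

Does anything interrupt the way from one end to the other? As to the form of the path, the blind forecast that the path would run in one stage holds: the path runs in one stage.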